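Bonds to make and break, read off `C[c:8]1nc[cH:2][n:5][n:3]1.FC(F)(F)[C:7]#[CH:9]>>C[c:8]1nc[cH:2][cH:9][c:7]1C(F)(F)F.[N:5]#[N:3]`: C8-C7 and C2-C9 form, C8-N3 and N5-C2 break. As drawn, from left to right, this step is a Diels-Alder reaction of a triazine or pyridazine with an alkyne in which dinitrogen leaves in the same kinetic step. From the saddle point the path followed at this level leads down to the aromatic ring and dinitrogen and passes the bicyclic adduct's geometry without stopping at a minimum. The left-hand side holds two molecules. One partner, `C[c:8]1nc[cH:2][n:5][n:3]1`, is a six-membered ring of three nitrogens and three carbons, a triazine with one methyl group. The other partner, `[CH:9]#[C:7]C(F)(F)F`, is a terminal alkyne with a trifluoromethyl group on one of its two alkyne carbons. C8 carries the methyl group and C2 carries a hydrogen; the two stand opposite each other across the triazine ring. C7 carries the trifluoromethyl group and C9 carries a hydrogen. The new bond C8-C7 joins the carbon bearing the methyl group to the carbon bearing the trifluoromethyl group, and the new bond C2-C9 joins two carbons that each bear a hydrogen. C8-N3 and N5-C2 are the two ring bonds that tie N3 and N5 into the triazine. N3-N5 ends as the triple bond of dinitrogen, and C7-C9, the triple bond of the alkyne, ends as a bond of the new ring. The right-hand side also holds two molecules: `Cc1ncccc1C(F)(F)F`, a six-membered pyridine ring bearing a methyl group and a trifluoromethyl group on neighbouring ring carbons, and `N#N`, dinitrogen. The geometries, the harmonic frequencies and the energies all come from one level, B3LYP-D3(BJ)/def2-SVP in the gas phase; both reaction energies are taken between the separate, relaxed molecules of the two sides, the reactant side's energy being taken off the product side's; in this class two molecules become two others. A correction of +1.1 kcal/mol leads from this step's reaction energy of -104.8 kcal/mol in electronic energy to -103.7 kcal/mol with zero-point energy. The correction is a change in zero-point energy, the energy that every vibration keeps even at absolute zero: the product side's less the reactant side's. Over 2,071 computed steps of every class in which two molecules become two others (up to 23 non-hydrogen atoms), the correction has a median of +1.2 kcal/mol, and four in five lie between -0.2 kcal/mol and +1.8 kcal/mol; for a similar step of a class not counted here: add 1.2 kcal/mol to its electronic reaction energy; margin 1.4 kcal/mol. A step run backwards has the opposite correction, though, so that estimate holds only for steps like those counted. Among 156 counted steps of this class the median correction is +1.0 kcal/mol; +0.6 kcal/mol to +1.4 kcal/mol holds four in five; this step's own correction lies inside that range. The reaction energy with zero-point energy of a further step of this class is estimated by its electronic reaction energy plus 1.0 kcal/mol, the margin being 0.4 kcal/mol, that range's farthest reach from its median; what the margin covers is the correction's spread, not the error of a reaction energy. The coarser rule, worked on this step, gives -103.6 kcal/mol where the calculation has -103.7 kcal/mol: 0.1 kcal/mol apart, inside the coarser rule's margin of 1.4 kcal/mol. With the class known, -104.8 kcal/mol plus 1.0 kcal/mol comes to -103.8 kcal/mol, which leaves 0.1 kcal/mol to the computed -103.7 kcal/mol, inside the class's margin of 0.4 kcal/mol; of the two rules neither lands nearer.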